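Notes to self on the swap of nitrogen groups between `[NH2:2][C:4](=O)O` and `C=[CH:3][N:9](C)C`, which gives `CN(C)C(=O)O` and `C=CN`. The forecaster's first thought was that the four reacting atoms would have to close a tight four-membered ring and that this ring would have to carry the whole electronic reorganisation alone. It reasoned that no hydrogen would shift to ease any charge separation.

What the drawn structures say: N9-C4 and C3-N2 form, C4-N2 and N9-C3 break. C4 is the carbon that bears the carbonyl oxygen and the hydroxyl group. C3 is the vinyl carbon that bears the dimethylamino nitrogen N9 in the reactant and the amino nitrogen N2 in the product.

The forecaster reasoned that the groups on the reacting atoms would give little help. It thought the oxygen groups would make C4 open to attack by N9, but it expected N2 to be a poor leaving group because its lone pair should be shared with the carbonyl group. The forecaster argued that the link between C3 and N9 should be strengthened by conjugation with the vinyl group, so that breaking it at a trigonal carbon inside so small a ring would be costly. From this it expected a high barrier, above what a simple addition would need.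

On the look of the transition state, the forecaster reasoned that the kinds of bonds would be conserved on both sides, so that there should be no strong driving force. It therefore expected a central transition state. It expected both C3-N2 and N9-C3 to be strongly stretched there, and it guessed the forming one would be a bit longer than the breaking one.

The energies are electronic energies at B3LYP-D3/TZVP in the gas phase, each side as the set optimised it, each molecule on its own: the energies and the saddle point come from the RGD1 data set, which assigned the saddle point to this reaction with a trained classifier and reports no path followed from it at a DFT level. Ours are the bond orders (Wiberg, IAO basis) and the IAO charges, at B3LYP-D3(BJ)/def2-SVP on the set's geometries.

Geometry comes before energies in these notes. At the new bond to the vinyl carbon, the optimised saddle point has C3-N2 at 1.69 Å at the transition state; the forecast of 2.05 Å for C3-N2 came out 0.36 Å too long. The old bond at the same carbon shows N9-C3 at 1.70 Å. For that one, the forecast of 1.95 Å for N9-C3 came out 0.25 Å too long. The two bonds at the carbonyl carbon complete the ring: N9-C4 at 1.65 Å and C4-N2 at 1.56 Å.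

Next, how far each bond has changed. Among the forming pair, N9-C4 stands at 56% of its change in bond order, and C3-N2 stands at 55% of its change in bond order. Among the breaking pair, C4-N2 stands at 37% of its change in bond order, and N9-C3 stands at 44% of its change in bond order. Over the whole ring, the four forming and breaking bonds have made 48% of their change in bond order on average, and the calculation attaches a synchronicity of 0.89 at the transition state. On where the saddle point sits: the blind forecast that the transition state would be central holds: the saddle point is central.

Now the energies. The two sides differ by a -7.4 kcal/mol reaction energy. The way back has a 67.8 kcal/mol reverse barrier above the separate products. In the forward direction the computed result is a barrier of 60.4 kcal/mol above the separate reactants. The blind forecast of 50.0 kcal/mol for the barrier came out 10.4 kcal/mol too low.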